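`C[CH:4]([CH3:1])[S@:3](C)=[N:2]C(=O)c1ccccc1Cl`

H1-N2, H1-C1 and C4-S3: which of these bonds are made and which are broken in `C[CH:4]([CH3:1])[S@:3](C)=[N:2]C(=O)c1ccccc1Cl>>C[CH:4]=[CH2:1].C[S:3][NH:2]C(=O)c1ccccc1Cl`, and how high is the barrier of this step?

The step drawn here, read from left to right, is a syn elimination of a sulfilimine over five centres, the nitrogen taking the beta hydrogen, giving an alkene and a sulfenamide.

Take the bonds in turn. H1-N2 forms. H1-C1 breaks, and C4-S3 breaks in the same step. C1-C4 rises to a double bond.

Now the molecule on the left, a sulfilimine with S3 at its centre. S3 carries three groups: a methyl group, the isopropyl group through its carbon C4, and N2, to which it is drawn with a double bond. S3 is drawn as a stereocentre with a defined configuration. N2 bears one further group, a benzoyl group joined through its carbonyl carbon, and the benzene ring of that group has a chlorine on the carbon next to the one holding the carbonyl. C4 bears one hydrogen, S3, C1 and a methyl group that carries no label. C1 is a methyl carbon, bonded to C4 and to three hydrogens, and H1 is one of those three. Counting from S3, C4 is the alpha carbon, C1 is the beta carbon and H1 is a beta hydrogen. The five centres are S3, N2, H1, C1 and C4: N2 is joined to S3, S3 to C4, C4 to C1 and C1 to H1.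

On the right stand two molecules: propene, with C1 now a methylene end and C4 bearing one hydrogen and the methyl group, and the sulfenamide, in which S3 has two neighbours, its methyl group and N2, drawn with a single bond, and N2 bears the former H1 and the benzoyl group.

Both barriers start from the reactant at its lowest located minimum; B3LYP-D3(BJ)/def2-SVP is the level of geometries, harmonic frequencies and energies alike; the gas is ideal, 1 atm, 298.15 K; in this class one molecule passes through the saddle point. To reach a free energy of activation the electronic barrier is corrected for zero-point energy, for thermal enthalpy and, through minus the temperature times its change, for entropy. For this step the calculation gives 22.9 kcal/mol in electronic energy and 18.8 kcal/mol in free energy: its correction is -4.1 kcal/mol. -0.1 kcal/mol is the entropy term by itself: translation and nearly all rotation of the single molecule carry through to the saddle point unchanged. With 95 of the class's steps counted the median correction is -3.6 kcal/mol; four in five range from -4.2 kcal/mol to -3.1 kcal/mol; the step told here lies inside that range. To estimate a further step of this class, take 3.6 kcal/mol off its electronic barrier and expect to be within 0.6 kcal/mol, as for at least four in five counted steps. Checked on this step itself: 19.3 kcal/mol from the rule, 18.8 kcal/mol from the calculation, a distance of 0.5 kcal/mol, inside the margin. On the same geometries the more reliable ωB97M-V/def2-TZVP gives this step an electronic barrier of 33.1 kcal/mol.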